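`CC(C)C[C@@H:4]([C:1](=[O:8])[O-:7])[N+:2]([O-])=[O:6]`

C4 of `CC(C)C[C@@H:4]([C:1](=[O:8])[O-:7])[N+:2]([O-])=[O:6]` carries four substituents: a hydrogen, an isobutyl chain, the carboxylate carbon C1 and the nitro nitrogen N2. The carboxylate and the nitro group therefore sit side by side on one carbon. C1 holds O8 and O7, with O7 bearing the negative charge. N2 holds O6 through a drawn double bond and a second oxygen that bears a negative charge. The whole change as drawn is `CC(C)C[C@@H:4]([C:1](=[O:8])[O-:7])[N+:2]([O-])=[O:6]>>CC(C)C/[CH:4]=[N+:2](\[O-])[O-:6].[C:1](=[O:8])=[O:7]`.

The step drawn here, read from left to right, is a loss of carbon dioxide from a nitroacetate anion.

Reading the two sides against each other, one bond breaks, C1-C4, and no new bond forms between atoms that were apart. O7-C1 rises to a double bond, C4-N2 rises to a double bond, and N2-O6 drops to a single bond. C1 leaves as `O=C=O`, and the rest stays behind as `CC(C)CC=[N+]([O-])[O-]`.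

From the structures one would expect the electron pair of C1-C4 to stay on C4 and spread onto the nitro group. The forecaster reasoned that the nitro group would stabilise the developing negative charge on C4. It argued that this should make the barrier lower than for a plain carboxylate, which would have to leave an unstabilised carbanion. The forecaster judged that the main cost would lie in stretching C1-C4 before that stabilisation could develop. The forecaster assumed that the barrier would be like those of related steps that give stabilised anions, and that the breaking bond would be stretched well beyond its resting length at the transition state.

Now to the transition state, and to the one bond that must go. The path opens with C1-C4 measuring 1.59 Å at the reactant end of the path and comes to C1-C4 measuring 2.30 Å at the transition state. The forecast of 2.02 Å for C1-C4 is 0.28 Å shorter than the calculated value.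

Charges are IAO charges and bond orders are Wiberg bond orders in the IAO basis, at B3LYP-D3(BJ)/ma-def2-SVP (with p functions on hydrogen). How far has C1-C4 travelled at that point? C1-C4 has made 75% of its change in bond order at the transition state. What is left of it there is C1-C4 with a bond order of 0.22. On the side of N2, the same structure shows C4-N2 with a bond order of 1.30 and N2-O6 with a bond order of 1.25. Around C1 it shows O7-C1 with a bond order of 1.80 and C1-O8 with a bond order of 1.80. Where does that put the saddle point on the way from reactant to products? The saddle point is late, and along the path the bonds change in one stage.

What remains is the energy: how high the climb is, and where the step ends. The level is ωB97M-V/def2-TZVP//B3LYP-D3(BJ)/ma-def2-SVP (with p functions on hydrogen) in a conductor-like polarizable continuum model of water, the energies are given in free energy (harmonic, 1 atm) and a barrier is counted from the minimum at the reactant end of the path, unless something else is named; the geometries were optimised in that medium too. For this loss of carbon dioxide the calculation gives a barrier of 15.4 kcal/mol in free energy (harmonic, 1 atm) above the minimum at the reactant end of the path at ωB97M-V/def2-TZVP//B3LYP-D3(BJ)/ma-def2-SVP (with p functions on hydrogen) in a conductor-like polarizable continuum model of water. The blind forecast of 24.0 kcal/mol for the barrier in free energy (harmonic, 1 atm) above the minimum at the reactant end of the path at ωB97M-V/def2-TZVP//B3LYP-D3(BJ)/ma-def2-SVP (with p functions on hydrogen) in a conductor-like polarizable continuum model of water lies 8.6 kcal/mol over the calculated value. The step finishes with a reaction energy of 5.9 kcal/mol in free energy (harmonic, 1 atm) between the minima at the two ends of the path at ωB97M-V/def2-TZVP//B3LYP-D3(BJ)/ma-def2-SVP (with p functions on hydrogen) in a conductor-like polarizable continuum model of water.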